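`COC(=O)C[N:1]=[N+:6]=[N-:5].C[C:8]([N+](=O)[O-])=[CH2:4]`

Let us start with the two partners as drawn. In the azide, the chain N1, N6, N5 is attached through N1 to a methylene group, and that methylene carries a methyl ester group. In the alkene, C8 bears a methyl group and a nitro group, and C4 is a methylene end. Here is the step on the board: `COC(=O)C[N:1]=[N+:6]=[N-:5].C[C:8]([N+](=O)[O-])=[CH2:4]>>COC(=O)C[N:1]1[N:6]=[N:5][CH2:4][C@@:8]1(C)[N+](=O)[O-]`. As drawn, from left to right, this step is a 1,3-dipolar cycloaddition of an azide to an alkene. Reading across the arrow, N1-C8 forms and N5-C4 forms, while C8-C4 drops to a single bond and N1-N6 drops to a single bond. The product holds a ring of five atoms.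

How high is the barrier on the way there? And when we say "the barrier", what do we mean: counted from where, and with which level of theory? We need a convention before we need a number. Unless something else is named, barriers are counted from the separated molecules and given in electronic energy, in the gas phase, at ωB97M-V/def2-TZVP//B3LYP-D3(BJ)/def2-SVP. For this saddle point the calculation gives a 16.8 kcal/mol barrier at ωB97M-V/def2-TZVP//B3LYP-D3(BJ)/def2-SVP in the gas phase, in electronic energy, above the separated molecules.

Two partners can also meet as a complex, and that complex is a starting point of its own. Taken from the complex, the same saddle point carries a 24.6 kcal/mol barrier at ωB97M-V/def2-TZVP//B3LYP-D3(BJ)/def2-SVP in the gas phase, in electronic energy, above the complex of the two partners. How far apart do the two zeros lie at the level of the geometries? Counted from the complex of the two partners the barrier in electronic energy at B3LYP-D3(BJ)/def2-SVP in the gas phase is 10.7 kcal/mol higher than counted from the separated molecules. One caution: in a basis of this size each partner borrows the other's basis functions once the two are close, which lowers the complex and the transition state by a few kcal/mol against the separated molecules (basis-set superposition).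

Now we keep the saddle point and the minima where they are and change the level alone. The barrier in electronic energy above the separated molecules in the gas phase, always with the saddle point and the minima on both sides as optimised at B3LYP-D3(BJ)/def2-SVP, comes to 9.6 kcal/mol at B3LYP-D3(BJ)/def2-SVP, 15.6 kcal/mol at B3LYP-D3(BJ)/def2-TZVP, 14.1 kcal/mol at ωB97X-D/def2-SVP and 16.8 kcal/mol at ωB97M-V/def2-TZVP. We take the shifts one at a time, each against the level of the geometries. Set against B3LYP-D3(BJ)/def2-SVP, B3LYP-D3(BJ)/def2-TZVP//B3LYP-D3(BJ)/def2-SVP raises the barrier, counted from the separated molecules, by 6.0 kcal/mol; both barriers are in electronic energy in the gas phase. The second shift keeps the basis and changes the functional. Set against B3LYP-D3(BJ)/def2-SVP, ωB97X-D/def2-SVP//B3LYP-D3(BJ)/def2-SVP raises the barrier, counted from the separated molecules, by 4.5 kcal/mol; both barriers are in electronic energy in the gas phase.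

Where does the step lead? It ends at the ring `COC(=O)CN1N=NC[C@@]1(C)[N+](=O)[O-]`. The step has a reaction energy of -24.0 kcal/mol at ωB97M-V/def2-TZVP//B3LYP-D3(BJ)/def2-SVP in the gas phase, in electronic energy, between the minima at the two ends of the path. The geometry level gives a reaction energy of -19.5 kcal/mol at B3LYP-D3(BJ)/def2-SVP in the gas phase, in electronic energy, between the minima at the two ends of the path.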